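`CC(C)C[C@:8]1(C(F)(F)F)[CH2:6][C:1](=O)[O:9]1`

On the drawn ring, C8 carries both an isobutyl group and a trifluoromethyl group. C8 is also bonded to the ring oxygen O9 and to the methylene carbon C6, and C6 is joined to the carbonyl carbon C1. The lactone ring is four-membered. The reaction as drawn is `CC(C)C[C@:8]1(C(F)(F)F)[CH2:6][C:1](=O)[O:9]1>>CC(C)C[C:8](C(F)(F)F)=[CH2:6].O=[C:1]=[O:9]`. As drawn, from left to right, this step is a loss of carbon dioxide from a beta-lactone ([2+2] cycloreversion to an alkene). C6-C1 and C8-O9 break, while C6-C8 and O9-C1 each rise to a double bond.

The forecaster reasoned that C8-O9 would break ahead of the carbon-carbon bond. It expected a partial positive charge to develop at C8. The isobutyl group would help that charge only mildly. The trifluoromethyl group on the same carbon should oppose it strongly. The forecaster concluded that the barrier would lie above that of a simple dialkyl lactone. The forecaster reasoned that opening the ring and forming the strong double bonds of carbon dioxide would outweigh the loss of two sigma bonds. The alkene would be somewhat less stabilized by its trifluoromethyl group. The forecaster expected a clearly exothermic step on balance.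

The first question for the calculation is how high the saddle point stands. What follows is electronic energy at ωB97M-V/def2-TZVP on geometries from B3LYP-D3(BJ)/def2-SVP in the gas phase wherever nothing else is named, with each barrier counted from the reactant at its lowest located minimum. The step then has a barrier in electronic energy above the reactant at its lowest located minimum at ωB97M-V/def2-TZVP//B3LYP-D3(BJ)/def2-SVP in the gas phase that comes to 44.4 kcal/mol. The blind forecast of 41.0 kcal/mol for the barrier in electronic energy above the reactant at its lowest located minimum at ωB97M-V/def2-TZVP//B3LYP-D3(BJ)/def2-SVP in the gas phase was 3.4 kcal/mol too low.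

The same stationary points can be taken to other levels. On the geometries optimised at B3LYP-D3(BJ)/def2-SVP, the saddle point's and those of the minima on both sides, the barrier in electronic energy above the reactant at its lowest located minimum in the gas phase comes to 39.0 kcal/mol at B3LYP-D3(BJ)/def2-SVP, 38.6 kcal/mol at B3LYP/6-31G(d), 45.3 kcal/mol at M06-2X/6-311+G(d,p), 43.4 kcal/mol at ωB97X-D/6-311+G(d,p) and 44.4 kcal/mol at ωB97M-V/def2-TZVP. Each of these levels can also be set beside the one that supplied the geometries. Set against B3LYP-D3(BJ)/def2-SVP, B3LYP/6-31G(d)//B3LYP-D3(BJ)/def2-SVP moves the barrier, counted from the reactant at its lowest located minimum, by 0.4 kcal/mol, which counts as about the same, both in electronic energy in the gas phase. Next in the series, set against B3LYP-D3(BJ)/def2-SVP, M06-2X/6-311+G(d,p)//B3LYP-D3(BJ)/def2-SVP raises the barrier, counted from the reactant at its lowest located minimum, by 6.4 kcal/mol, both in electronic energy in the gas phase. The third comparison completes the series: set against B3LYP-D3(BJ)/def2-SVP, ωB97X-D/6-311+G(d,p)//B3LYP-D3(BJ)/def2-SVP raises the barrier, counted from the reactant at its lowest located minimum, by 4.4 kcal/mol, both in electronic energy in the gas phase.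

Four continuum treatments come last. First, going from the gas phase to a conductor-like polarizable continuum model of acetonitrile at B3LYP-D3(BJ)/def2-SVP, in electronic energy, lowers the barrier, counted from the reactant at its lowest located minimum, by 1.4 kcal/mol. Second, going from the gas phase to the SMD (solvation model based on density) continuum model of acetonitrile at B3LYP-D3(BJ)/def2-SVP, in electronic energy, lowers the barrier, counted from the reactant at its lowest located minimum, by 1.2 kcal/mol. Third, going from the gas phase to a conductor-like polarizable continuum model of toluene at B3LYP-D3(BJ)/def2-SVP, in electronic energy, moves the barrier, counted from the reactant at its lowest located minimum, by 0.7 kcal/mol, which counts as about the same. Fourth, going from the gas phase to the SMD (solvation model based on density) continuum model of toluene at B3LYP-D3(BJ)/def2-SVP, in electronic energy, moves the barrier, counted from the reactant at its lowest located minimum, by 0.5 kcal/mol, which counts as about the same.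

Where the step leads remains. The step has a reaction energy of -11.5 kcal/mol in electronic energy between the minima at the two ends of the path at ωB97M-V/def2-TZVP//B3LYP-D3(BJ)/def2-SVP in the gas phase. The path also has a reaction energy of -13.6 kcal/mol in electronic energy between the minima at the two ends of the path at B3LYP-D3(BJ)/def2-SVP in the gas phase. The step also shows a reaction energy of -8.8 kcal/mol in electronic energy between the separate, relaxed molecules of the two sides at ωB97M-V/def2-TZVP//B3LYP-D3(BJ)/def2-SVP in the gas phase. The blind forecast of -19.0 kcal/mol for the reaction energy in electronic energy between the separate, relaxed molecules of the two sides at ωB97M-V/def2-TZVP//B3LYP-D3(BJ)/def2-SVP in the gas phase was 10.2 kcal/mol too low.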